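A: The forecaster could see the structures and the bonds that change, but it could see no number of the calculation. This is the reaction it could see: `O=C1/C(=C/c2ccc(Cl)cc2Cl)SC(=S)N1CC[C:4](=O)[O-:1].[CH3:8][Br:3]>>O=C1/C(=C/c2ccc(Cl)cc2Cl)SC(=S)N1CC[C:4](=O)[O:1][CH3:8].[Br-:3]`.

B: What can be read off the drawing?

A: In the substrate a five-membered ring holds a sulfur and a nitrogen, and a two-carbon chain joins that nitrogen to the carboxylate carbon C4. The formal negative charge stands on O1. In the bromomethane, C8 carries three hydrogens and Br3. The bond O1-C8 forms, C8-Br3 breaks, and the products are an ester group and bromide. The step drawn here, read from left to right, is a displacement of halide from an alkyl halide by a carboxylate.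

B: How did the forecaster picture the attack?

A: The forecaster pictured O1 attacking C8 from the side opposite Br3. The forecaster reasoned that a carbon bearing only hydrogens should leave that approach open. The forecaster expected bromide to be a good leaving group and the step to be clearly exothermic.

B: Then what would keep a barrier in place at all?

A: The forecaster judged the carboxylate a delocalised and fairly weak nucleophile, so a real barrier should remain. It reasoned that part of the attraction between the bound partners would be given up at the transition state. The forecaster expected the charge to spread from the compact carboxylate onto the oxygen and bromine pair.

B: And what would the two changing bonds look like?

A: The forecaster reasoned that an exothermic step should have a somewhat early transition state with substantial partial bonds. The forecaster inferred a stretched C8-Br3 and a forming O1-C8 from the normal length of each bond.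

B: What do the numbers rest on?

A: Energies are given in electronic energy from OrbMol v2 in the gas phase and a barrier is counted from the complex of the two partners, unless something else is named. OrbMol v2 is a neural network potential trained on ωB97M-V/def2-TZVPD energies and forces; only one starting conformer was followed.

B: How high is the step, then?

A: The calculation finds a barrier of 15.8 kcal/mol. The blind forecast of 16.0 kcal/mol for the barrier came out 0.2 kcal/mol too high, which counts as a hit.

B: What is the arrangement of the three reacting atoms at the top?

A: The optimised structure has an angle O1-C8-Br3 of 176° at the transition state.

B: How far have the bonds changed there?

A: The bond orders are of Wiberg's kind from GFN2-xTB and the charges are GFN2-xTB charges, on the potential's geometries. The saddle point has O1-C8 with a bond order of 0.32 at the transition state and C8-Br3 with a bond order of 0.57. On the carboxylate side, the same structure adds C4-O1 with a bond order of 1.43.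

B: Now the distances. What of the bond that breaks?

A: The reactant shows a C8-Br3 distance of 1.97 Å at the reactant end of the path, and the saddle point shows a C8-Br3 distance of 2.39 Å at the transition state. The forecast of 2.32 Å for C8-Br3 came out 0.07 Å too short, which counts as a hit.

B: And the bond that forms?

A: The product shows an O1-C8 distance of 1.45 Å at the product end of the path, and the saddle point has an O1-C8 distance of 2.02 Å at the transition state. The forecast of 2.02 Å for O1-C8 came out exactly right, which counts as a hit.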